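In `[CH:8]#[C:4]C(C)(C)C1CC1`, the triple bond runs between C4 and C8: C4 carries a quaternary carbon bearing two methyl groups and a cyclopropyl ring, and C8 is the terminal alkyne carbon. In `C[BH:7]C`, dimethylborane, the boron atom B7 carries two methyl groups and the hydrogen atom H7. The labelled reaction as drawn is `CC(C)(C1CC1)[C:4]#[CH:8].C[BH:7]C>>CC(C)(C1CC1)/[CH:4]=[CH:8]/[B:7](C)C`. The step drawn here, read from left to right, is a hydroboration of an alkyne by a free monomeric borane, boron and hydrogen adding to one side over four centres. The product side holds a single molecule, the alkenylborane `C[B:7](C)/[CH:8]=[CH:4]/C(C)(C)C1CC1`. Two bonds are new on that side. C8-B7 forms, joining the boron atom to the terminal carbon. C4-H7 forms, placing the former boron-bound hydrogen on the carbon attached to the quaternary centre. One bond is gone: B7-H7 breaks. C8-C4, drawn as a triple bond in the alkyne, is drawn as a double bond in the product. Across that double bond, the drawing places B7 and the quaternary carbon on opposite sides, with H7 on the same side as B7. The dimethylboryl group thus stands on C8, while the alkyl substituent with its cyclopropyl ring stands on C4. Geometries, harmonic frequencies and energies are all computed at B3LYP-D3(BJ)/def2-SVP in the gas phase; throughout this class two molecules become one; both reaction energies are taken between the separate, relaxed molecules of the two sides, the reactant side's energy being taken off the product side's; free energies are for ideal gases at 298.15 K, each species at 1 atm. A correction of +15.3 kcal/mol leads from this step's reaction energy of -53.0 kcal/mol in electronic energy to -37.7 kcal/mol in free energy. +11.4 kcal/mol is the entropy term by itself: two freely moving molecules have become one, which trades translation and rotation for vibration; zero-point energy and thermal enthalpy make up the other +3.9 kcal/mol of the correction. Over all 22,021 computed steps in which two molecules become one, whatever their class, none larger than 28 non-hydrogen atoms, +18.1 kcal/mol is the median correction, and from +16.1 kcal/mol to +19.7 kcal/mol lie four in five; for a similar step of a class not counted here: add 18.1 kcal/mol to its electronic reaction energy; margin 2.0 kcal/mol. That count is mostly of cycloadditions, though, and a whole class of any kind can lie outside its margin, often at about 15 kcal/mol. Within the class, over 104 counted steps, the correction has its median at +15.4 kcal/mol; +13.8 kcal/mol to +16.6 kcal/mol holds four of five; this step lies inside that range. To estimate the reaction energy in free energy of a further step of this class, add 15.4 kcal/mol to its electronic reaction energy and allow 1.6 kcal/mol, as far as that range reaches from the median; it is the correction's spread that the margin measures: how accurate the reaction energy is at this level is another matter. For this step the count of molecules alone leads to -34.9 kcal/mol, the calculation to -37.7 kcal/mol: a gap of 2.8 kcal/mol, outside the count's margin of 2.0 kcal/mol. By the class's median, -53.0 kcal/mol plus 15.4 kcal/mol, the estimate for this step is -37.6 kcal/mol: a gap of 0.1 kcal/mol to the computed -37.7 kcal/mol, inside the class's margin of 1.6 kcal/mol; the nearer estimate is the class's.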